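Note to self, start from the drawing: `CC(C)[C@@H:4]([CH:3]=[CH2:6])[N+:2](C)(C)[O-:5]>>CC(C)/[CH:4]=[CH:3]\[CH2:6][O:5][N:2](C)C`.

As drawn, from left to right, this step is a [2,3]-Meisenheimer rearrangement of an allylic amine oxide.

C4 is the stereocentre of the reactant and carries four groups: a hydrogen, an isopropyl group, the vinyl group through C3, and N2. N2 carries two methyl groups and O5, with a formal plus charge on N2 and a formal minus charge on O5. C6 is the methylene end of the vinyl group, and in the reactant it has no bond to O5. Four bonds to keep track of. C6-O5 forms. C4-N2 breaks. C3-C4 rises to a double bond. C6-C3 drops to a single bond. What's new in the product: O5 now bears C6, the formal charges are gone, and C4 bears a hydrogen and the isopropyl group on a double bond drawn Z, with no stereocentre left.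

In this class one molecule passes through the saddle point; its barriers here are measured from the reactant at its lowest located minimum, at B3LYP-D3(BJ)/def2-SVP, gas phase, on that level's own geometries and harmonic frequencies.

A barrier with zero-point energy is the electronic barrier plus the change in the energy that vibrations retain at absolute zero.

This step's correction, -1.5 kcal/mol, is the barrier with zero-point energy, 13.5 kcal/mol, less the electronic barrier, 15.0 kcal/mol.

The class is counted over 91 steps: their median correction is -1.5 kcal/mol, and four in five of them fall between -1.9 kcal/mol and -0.9 kcal/mol; the step told here lies inside that range.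

A margin of 0.6 kcal/mol around the electronic barrier less 1.5 kcal/mol took in at least four in five of these steps: keep it for a further step.

Here: 15.0 kcal/mol less 1.5 kcal/mol leaves 13.5 kcal/mol, against 13.5 kcal/mol computed: 0.0 kcal/mol apart, inside the margin. B3LYP-D3(BJ)/def2-SVP puts this step's electronic barrier too low: on the same geometries ωB97M-V/def2-TZVP gives 25.3 kcal/mol.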